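How does this step run from left to right: `FC(F)(F)/[C:6]([C:8](F)=[CH2:7])=[CH:9]/[CH3:2]>>FC(F)(F)/[C:6](=[C:8](\F)[CH3:7])[CH:9]=[CH2:2]`?

Let us start with what the drawing shows. C2 is a methyl carbon that carries H2, and it is joined to C9, which bears one hydrogen. C9 is double-bonded to C6, and C6 carries the trifluoromethyl group. C6 is also joined to C8, which bears a fluorine, and C8 is double-bonded to the methylene carbon C7. So C2 and C7 stand at the two ends of a chain of five carbons, with the two substituents on C6 and C8.

Compare the two sides of the drawing. H2-C7 forms and H2-C2 breaks. C2-C9 rises to a double bond, and so does C6-C8. C9-C6 drops to a single bond, and so does C8-C7.

As drawn, from left to right, this step is a [1,5]-sigmatropic hydrogen shift.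

What would one expect from the structures alone? The forecaster reasoned that substituents on the central carbons would make neither end strongly preferred. It expected a barrier typical of an unstrained shift in an open chain. It also expected one cyclic transition state with H2 roughly midway between C2 and C7. That transition state should be central. The two bonds to H2 should change in concert. The path should have a single stage.

Before we walk the path, two conventions. Here the level is B3LYP-D3(BJ)/def2-SVP in the gas phase, energies are told in electronic energy and a barrier is measured from the minimum at the reactant end of the path, save where something else is named. By bond order is meant the Wiberg bond order in the IAO basis, by charge the IAO charge.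

Fix your eye on H2 and its two carbons, C2 and C7: the point at 26% of the stretch of the path in which the bonds change has an electronic energy at B3LYP-D3(BJ)/def2-SVP in the gas phase of 23.3 kcal/mol above the minimum at the reactant end of the path, with 1.78 Å for H2-C7 (bond order 0.13), 1.15 Å for H2-C2 (0.80).

Where does the transition state lie? The transition state is reached at 49% of the stretch of the path in which the bonds change.

How do the two bonds to H2 stand there? H2-C2 and H2-C7 are about equally far along at the transition state.

For the position of that saddle point, the blind forecast that the transition state would be central holds: early or late is judged here by the bond orders: on average the two forming and breaking bonds have come 50% of their way at the transition state (early under 40%, late over 60%), which makes it central; the place on the way, in per cent of the stretch, is a second measure.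

Do the two bonds change one after the other? The blind forecast that the two bonds would change together along the path holds: along the path H2-C2 and H2-C7 change together.

How high is the climb to the transition state? The calculation gives a 38.0 kcal/mol barrier in electronic energy above the minimum at the reactant end of the path at ωB97M-V/def2-TZVP//B3LYP-D3(BJ)/def2-SVP in the gas phase. The path's own figure is a 34.0 kcal/mol barrier in electronic energy above the minimum at the reactant end of the path at B3LYP-D3(BJ)/def2-SVP in the gas phase. The blind forecast of 36.0 kcal/mol for the barrier in electronic energy above the minimum at the reactant end of the path at B3LYP-D3(BJ)/def2-SVP in the gas phase lies 2.0 kcal/mol over the calculated value and counts as a hit.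

Then the shape of the path: the blind forecast that the path would run in one stage holds: the path has a single stage.

Now look at H2-C7 and H2-C2 once more, on the far side of the saddle point: the point at 76% of the stretch of the path in which the bonds change has an electronic energy at B3LYP-D3(BJ)/def2-SVP in the gas phase of 21.6 kcal/mol above the minimum at the reactant end of the path, with 1.13 Å for H2-C7 (bond order 0.82), 1.83 Å for H2-C2 (0.10).

The point at 76% of that stretch is not the path's end: its energy stands 21.1 kcal/mol above the minimum at the product end of the path. The calculation closes with a reaction energy that comes to 0.5 kcal/mol in electronic energy between the minima at the two ends of the path at B3LYP-D3(BJ)/def2-SVP in the gas phase.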